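`CC/[N:7]=[C:1](\C)[N:9](c1ccco1)[C:8](C)=O`

The bonds to be made and broken, C8-N7 and C8-N9, belong to this reaction: `CC/[N:7]=[C:1](\C)[N:9](c1ccco1)[C:8](C)=O>>CC[N:7](/[C:1](C)=[N:9]/c1ccco1)[C:8](C)=O`. The step drawn here, read from left to right, is a 1,3-shift of an acyl group between the two nitrogens of an amidine. The reactant, `CC/[N:7]=[C:1](\C)[N:9]([C:8](C)=O)c1ccco1`, is an amidine built on C1, which carries a methyl group, a double bond to N7 and a single bond to N9. N7 bears an ethyl group. N9 bears two substituents: a furan ring, joined through the ring carbon next to the ring oxygen, and an acetyl group, whose carbonyl carbon is C8. The product, `CC[N:7]([C:8](C)=O)/[C:1](C)=[N:9]/c1ccco1`, is an isomer of the reactant. In it, C8 has passed from N9 to N7. N9-C1 rises to a double bond and C1-N7 drops to a single bond. N7 in the product has three single bonds, to the ethyl group, to C8 and to C1, and N9 has the furan ring as its one substituent beside its double bond to C1.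

Each barrier stands above the reactant at its lowest located minimum; a solvent model enters by single points alone, on the geometries optimised in the gas phase; the level is B3LYP-D3(BJ)/def2-SVP throughout, and the kind of energy is electronic. From the gas phase to a conductor-like polarizable continuum model of toluene this step's barrier goes from 24.4 kcal/mol to 23.8 kcal/mol, a shift of -0.6 kcal/mol with the change of medium. Among the steps counted for the class, 86 in all, the median of the shifts is -1.1 kcal/mol, and -2.0 kcal/mol to -0.4 kcal/mol is the span of eight in ten; this step, itself counted, lies within that span. As for a further step of this class, take 1.1 kcal/mol off its barrier in the gas phase to estimate the one in the conductor-like model of toluene; the margin that goes with the estimate is 0.9 kcal/mol (so far does the span reach from its median); no error of a continuum model is in that margin, only the spread of the shift; at 0.9 kcal/mol the margin is over half of the median's 1.1 kcal/mol: the rule says which way the barrier shifts rather than how far. For the step at hand, 24.4 kcal/mol less 1.1 kcal/mol gives 23.3 kcal/mol, beside 23.8 kcal/mol computed in the conductor-like model of toluene, a distance of 0.5 kcal/mol, inside the margin; had nothing been taken off, 0.6 kcal/mol would lie between the two.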